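Notes to self: one saddle point, three levels.

In `COC(=O)[C:5](C)=[N+:6]=[N-:4]` the diazo carbon C5 carries a methyl group and a methyl ester group, and the chain runs on from C5 to N6, with the formal plus charge, and then to N4, with the formal minus charge. In `[CH:7]#[C:8]CC(=O)OCC` the alkyne is terminal: C7 bears a hydrogen, and C8 bears a methylene group that leads to an ethyl ester group. The step as drawn:

`COC(=O)[C:5](C)=[N+:6]=[N-:4].CCOC(=O)C[C:8]#[CH:7]>>CCOC(=O)C[C:8]1=[CH:7][C@:5](C)(C(=O)OC)[N:6]=[N:4]1`

The step drawn here, read from left to right, is a 1,3-dipolar cycloaddition of a diazo compound to an alkyne.

Two bonds form, C5-C7 and N4-C8, and the drawn product has a five-membered ring made of C5, N6, N4, C8 and C7. C5-N6 drops to a single bond there, while N6-N4 and C7-C8 are drawn as double bonds. C5 ends up with its methyl group, its ester group, N6 and C7.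

The saddle point and the minima on both sides were optimised at B3LYP-D3(BJ)/def2-SVP; every other level here is a single point on those geometries. At the saddle point the reacting atoms form a ring of five atoms, and it is s-trans: the non-reacting carbonyl group on C5 has its oxygen on the side of its bond to C5 away from the double bond C5-N6.

How high is the barrier to these new bonds at each level? How far apart do the levels put it for this one saddle point? And what does the reaction energy come to?

Convention for these notes: energies are given in electronic energy at B3LYP-D3(BJ)/def2-SVP in the gas phase and a barrier is counted from the separated molecules, unless something else is named.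

Shifts come first. The level that shares its basis set with the geometry's own is the one to start with. With B3LYP-D3(BJ)/def2-SVP as the reference, B3LYP/def2-SVP//B3LYP-D3(BJ)/def2-SVP gives a barrier, counted from the separated molecules, that is 10.7 kcal/mol higher, in electronic energy in the gas phase. The third level differs in functional and in basis set. With B3LYP-D3(BJ)/def2-SVP as the reference, ωB97M-V/def2-TZVP//B3LYP-D3(BJ)/def2-SVP gives a barrier, counted from the separated molecules, that is 5.4 kcal/mol higher, in electronic energy in the gas phase.

Now the barriers themselves. For the reference, the calculation gives a 12.2 kcal/mol barrier at B3LYP-D3(BJ)/def2-SVP in the gas phase, in electronic energy, above the separated molecules. Next comes a 22.9 kcal/mol barrier at B3LYP/def2-SVP//B3LYP-D3(BJ)/def2-SVP in the gas phase, in electronic energy, above the separated molecules. The third level yields a 17.6 kcal/mol barrier at ωB97M-V/def2-TZVP//B3LYP-D3(BJ)/def2-SVP in the gas phase, in electronic energy, above the separated molecules.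

Now the far end of the path, the product against the two starting molecules. The reference level has a reaction energy of -48.7 kcal/mol at B3LYP-D3(BJ)/def2-SVP in the gas phase, in electronic energy, between the separate, relaxed molecules of the two sides. Next stands a reaction energy of -41.4 kcal/mol at B3LYP/def2-SVP//B3LYP-D3(BJ)/def2-SVP in the gas phase, in electronic energy, between the separate, relaxed molecules of the two sides. The third level yields a reaction energy of -51.7 kcal/mol at ωB97M-V/def2-TZVP//B3LYP-D3(BJ)/def2-SVP in the gas phase, in electronic energy, between the separate, relaxed molecules of the two sides.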